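Which groups sit on the atoms that react? Take the oxazol-2-yl member and look at its two molecules in turn. The first is `CC(=O)/[C:5](C)=[S+:7]/[O-:8]`. Here C5 carries a methyl group and an acetyl group and stands doubly bonded to S7, and S7 in turn carries O8. The drawing puts a positive formal charge on S7 and a negative one on O8. The second molecule is `c1coc(C[C:6]#[CH:3])n1`, a terminal alkyne. Its end atom C3 carries hydrogen, its inner atom C6 carries a methylene group, and the oxazol-2-yl ring hangs on that methylene carbon.

What do these two molecules make? Drawn as one reaction, the pair gives `CC(=O)/[C:5](C)=[S+:7]/[O-:8].c1coc(C[C:6]#[CH:3])n1>>CC(=O)[C@@:5]1(C)[S:7][O:8][C:6](Cc2ncco2)=[CH:3]1`. Two bonds form, C5-C3 and O8-C6, and the drawing shows none that breaks. C5-S7 drops to a single bond, and C3-C6 becomes a double bond. The new ring holds C5, S7, O8, C6 and C3, in that order around it. In the product C5 has four different neighbours: the methyl carbon, the acetyl carbon, S7 and C3. C3 keeps its hydrogen, and C6 keeps its methylene group.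

What changes from member to member? One position alone: the group on the methylene carbon next to C6. The partner of `CC(=O)/[C:5](C)=[S+:7]/[O-:8]` is `[CH:3]#[C:6]Cc1ncco1` in the oxazol-2-yl member, `[CH:3]#[C:6]CC(F)F` in the difluoromethyl member, `[CH:3]#[C:6]COC(F)(F)F` in the trifluoromethoxy member and `[CH:3]#[C:6]CF` in the fluoro member. In all four the methylene carbon stands between the varied group and C6, and the group is bonded to none of the reacting atoms. C5, S7, O8 and C3 carry the same groups throughout. At the transition state of each member the reacting atoms form a ring of five atoms.

How do the four groups sort as drawn? By the atom that joins the group to the methylene carbon, they fall into three sets. That atom is carbon in the oxazol-2-yl and difluoromethyl members, oxygen in the trifluoromethoxy member and fluorine in the fluoro member. Fluorine appears in three of the four groups: one atom on the methylene carbon itself, two on the next carbon out, and three on a carbon beyond an oxygen. The oxazol-2-yl group has no fluorine. It brings a ring of five atoms instead, joined through the carbon that lies between the ring oxygen and the ring nitrogen.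

How high is the climb to the transition state in each member? Unless something else is named, an energy here is an electronic energy at ωB97M-V/def2-TZVP on geometries from B3LYP-D3(BJ)/def2-SVP in the gas phase and a barrier is counted from the separated molecules. Set side by side, in rising order of the barrier in electronic energy above the separated molecules at ωB97M-V/def2-TZVP//B3LYP-D3(BJ)/def2-SVP in the gas phase: the oxazol-2-yl member, 20.9 kcal/mol, and the trifluoromethoxy member, 21.3 kcal/mol, and the fluoro member, 21.6 kcal/mol, and the difluoromethyl member, 21.9 kcal/mol, about the same. The spread comes to a range of 1.1 kcal/mol between the lowest and the highest value of the barrier in electronic energy above the separated molecules at ωB97M-V/def2-TZVP//B3LYP-D3(BJ)/def2-SVP in the gas phase in the series. Beside it stands a range of 0.5 kcal/mol between the lowest and the highest value of the barrier in electronic energy above the separated molecules at B3LYP-D3(BJ)/def2-SVP in the gas phase in the series.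

What energy lies between the two sides of the reaction? For the oxazol-2-yl group the calculation finds a reaction energy of -54.2 kcal/mol in electronic energy between the separate, relaxed molecules of the two sides at ωB97M-V/def2-TZVP//B3LYP-D3(BJ)/def2-SVP in the gas phase for the oxazol-2-yl member. The difluoromethyl group comes with a reaction energy of -51.4 kcal/mol in electronic energy between the separate, relaxed molecules of the two sides at ωB97M-V/def2-TZVP//B3LYP-D3(BJ)/def2-SVP in the gas phase for the difluoromethyl member. Next stands a reaction energy of -52.6 kcal/mol in electronic energy between the separate, relaxed molecules of the two sides at ωB97M-V/def2-TZVP//B3LYP-D3(BJ)/def2-SVP in the gas phase for the trifluoromethoxy member. The fourth entry is a reaction energy of -51.9 kcal/mol in electronic energy between the separate, relaxed molecules of the two sides at ωB97M-V/def2-TZVP//B3LYP-D3(BJ)/def2-SVP in the gas phase for the fluoro member.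

How far apart are the atoms of one forming bond at the saddle point? The optimised structures have a C5-C3 distance of 2.16 Å at the transition state of the oxazol-2-yl member and a C5-C3 distance of 2.13 Å at the transition state of the difluoromethyl member. The remaining two have a C5-C3 distance of 2.15 Å at the transition state of the trifluoromethoxy member and a C5-C3 distance of 2.15 Å at the transition state of the fluoro member.

The next quantity is the bond order. Bond orders are Wiberg bond orders in the IAO basis, at B3LYP-D3(BJ)/def2-SVP. How far have the two forming bonds come at the transition state? C5-C3 stands at 36% of its change in bond order at the transition state of the oxazol-2-yl member, and O8-C6 stands at 26% of its change in bond order. Next, C5-C3 stands at 38% of its change in bond order at the transition state of the difluoromethyl member, and O8-C6 stands at 25% of its change in bond order. Then C5-C3 stands at 36% of its change in bond order at the transition state of the trifluoromethoxy member, and O8-C6 stands at 26% of its change in bond order. And C5-C3 stands at 37% of its change in bond order at the transition state of the fluoro member, and O8-C6 stands at 26% of its change in bond order.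

How evenly do the two bonds change? The calculation assigns a synchronicity of 0.84 at the transition state of the oxazol-2-yl member and a synchronicity of 0.80 at the transition state of the difluoromethyl member. For the remaining pair it assigns a synchronicity of 0.83 at the transition state of the trifluoromethoxy member and a synchronicity of 0.83 at the transition state of the fluoro member.

Where on the path does the transition state stand? In the calculation, the transition state is early in all four members.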